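The case brings together two small molecules, `[CH2:5]=[CH2:8]` and `C/[N:4]=[N+:6](\[O-:1])[NH:3]C`. The first is an alkene whose two methylene ends, C5 and C8, carry hydrogen alone. In the second, the central nitrogen N6 bears a formal positive charge and is bonded to three atoms: the negatively charged oxygen O1, the doubly bonded nitrogen N4, and the amino nitrogen N3. N4 carries one methyl group; N3 carries one methyl group and one hydrogen. The two nitrogens that flank N6 are thus the reacting ends of a three-atom unit, N4, N6 and N3.

The product is `C[N:4]([CH2:8][CH2:5][NH:3]C)[N:6]=[O:1]`, an open chain. Comparison of the drawn structures fixes the bookkeeping. C8-N4 forms and C5-N3 forms, so each methylene end is joined to one of the flanking nitrogens. N3-N6 breaks, which frees the methylamino end from the central nitrogen. C8-C5 drops to a single bond and becomes the two-carbon bridge of the chain. N4-N6 drops to a single bond, N6-O1 rises to a double bond, and N6 keeps N4 as its only nitrogen neighbour. The formal charges on N6 and O1 are gone in the product.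

The drawings leave three matters open. Do the two new bonds to carbon and the nitrogen-nitrogen cleavage proceed at once or in sequence? Where on the path does the transition state lie? How high is the barrier? Two conventions are needed to discuss them: by bond order is meant the Wiberg bond order in the IAO basis, and barriers are counted from the complex of the two partners; unless something else is named they are given in electronic energy, in the gas phase, at B3LYP-D3(BJ)/def2-SVP.

The place to inspect is the region near the top of the energy profile, and the quantities to read there are the two carbon-nitrogen distances and the bond that must eventually be given up. The calculation shows that at 24% of the stretch of the path in which the bonds change the electronic energy at B3LYP-D3(BJ)/def2-SVP in the gas phase is 37.9 kcal/mol above the complex of the two partners, with C5-N3 at 2.26 Å (bond order 0.26), C8-N4 at 1.77 Å (0.59), N3-N6 at 1.37 Å (1.07). As for the location of the saddle point itself, the transition state lies at 29% of the stretch of the path in which the bonds change. The climb to it comes out as a barrier in electronic energy above the complex of the two partners at B3LYP-D3(BJ)/def2-SVP in the gas phase that comes to 38.4 kcal/mol. A single-point evaluation on the same geometries yields a barrier in electronic energy above the complex of the two partners at ωB97M-V/def2-TZVP//B3LYP-D3(BJ)/def2-SVP in the gas phase that comes to 42.8 kcal/mol.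

The question of sequence can be taken pairwise. For the two new bonds, along the path C8-N4 changes before C5-N3. For the second of these against the cleavage, along the path C5-N3 changes before N3-N6. What the computed profile says about the overall form of the event is that along the path the bonds change in one stage.

What remains is the product end of the path. The points of interest there are the separation of N3 from N6, the lengths at which the two carbon-nitrogen bonds have settled, and where the energy stands against the starting complex. In the computed path, at 100% of the stretch of the path in which the bonds change the electronic energy at B3LYP-D3(BJ)/def2-SVP in the gas phase is 4.7 kcal/mol below the complex of the two partners, with C5-N3 at 1.45 Å (bond order 1.02), C8-N4 at 1.45 Å (1.01), N3-N6 at 2.23 Å (0.19).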